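`CCOC(=O)[C@@H]1[C@@H](C)[C@:2]2(C)[N:3]=[CH:6][C@H:8]1[N:5]=[N:4]2`

A: C2 carries a methyl group and C8 a hydrogen. The ring carbon beside C2 bears a second methyl group, and the ring carbon beside C8 bears the ethyl ester group. C2 and C8 are bridgeheads, joined by three two-atom bridges: N3 and C6, N4 and N5, and the two substituted carbons. The step as drawn is `CCOC(=O)[C@@H]1[C@@H](C)[C@:2]2(C)[N:3]=[CH:6][C@H:8]1[N:5]=[N:4]2>>CCOC(=O)[C@@H]1[C@@H](C)[C:2](C)=[N:3][CH:6]=[CH:8]1.[N:5]#[N:4]`.

B: What changes?

A: C2-N4 and N5-C8 break, and N4 and N5 leave as dinitrogen. C2-N3 and C8-C6 rise to double bonds, while C6-N3 drops to a single bond.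

As drawn, from left to right, this step is a retro-Diels-Alder loss of dinitrogen from the bridged adduct of an azine and an alkene or allene.

B: What would one expect from these structures alone?

A: The forecaster reasoned that C2-N4 and N5-C8 would stretch in concert. It assumed that both bonds would have to stretch far. It reasoned that the methyl group on C2 should help the new C2-N3 double bond, and that the opening of the bicyclic frame should help as well.

B: And the energy of the whole step?

A: The forecaster argued that the new nitrogen-nitrogen triple bond would outweigh the two carbon-nitrogen single bonds lost. It expected the opened frame and the new conjugation to push the same way.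

B: So what comes out for the climb?

A: Energies are given in electronic energy at ωB97M-V/def2-TZVP//B3LYP-D3(BJ)/def2-SVP in the gas phase and a barrier is counted from the reactant at its lowest located minimum, unless something else is named. The calculation finds an 11.0 kcal/mol barrier at ωB97M-V/def2-TZVP//B3LYP-D3(BJ)/def2-SVP in the gas phase, in electronic energy, above the reactant at its lowest located minimum. On the height of that climb, the blind forecast of 28.0 kcal/mol for the barrier in electronic energy above the reactant at its lowest located minimum at ωB97M-V/def2-TZVP//B3LYP-D3(BJ)/def2-SVP in the gas phase turned out 17.0 kcal/mol too high.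

B: What is zero-point energy, before we go on to that term?

A: It is the vibrational energy that a molecule keeps even at absolute zero. With that term included, the saddle point stands at a 9.1 kcal/mol barrier at ωB97M-V/def2-TZVP//B3LYP-D3(BJ)/def2-SVP in the gas phase, in electronic energy with zero-point energy, above the reactant at its lowest located minimum.

B: Enthalpy?

A: That kind of energy brings a 9.4 kcal/mol barrier at ωB97M-V/def2-TZVP//B3LYP-D3(BJ)/def2-SVP in the gas phase, in enthalpy, above the reactant at its lowest located minimum.

B: And free energy?

A: The harmonic treatment gives an 8.6 kcal/mol barrier at ωB97M-V/def2-TZVP//B3LYP-D3(BJ)/def2-SVP in the gas phase, in free energy (harmonic, 1 atm), above the reactant at its lowest located minimum. Treating the low modes apart leaves an 8.8 kcal/mol barrier at ωB97M-V/def2-TZVP//B3LYP-D3(BJ)/def2-SVP in the gas phase, in free energy (low modes after Grimme, 1 atm), above the reactant at its lowest located minimum. A change of standard state brings an 8.6 kcal/mol barrier at ωB97M-V/def2-TZVP//B3LYP-D3(BJ)/def2-SVP in the gas phase, in free energy (harmonic, 1 M), above the reactant at its lowest located minimum. The last variant is an 8.8 kcal/mol barrier at ωB97M-V/def2-TZVP//B3LYP-D3(BJ)/def2-SVP in the gas phase, in free energy (low modes after Grimme, 1 M), above the reactant at its lowest located minimum.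

B: Now keep the geometries and change the method.

A: One set of structures, the saddle point and the minima on both sides as optimised at B3LYP-D3(BJ)/def2-SVP, gives a barrier in electronic energy above the reactant at its lowest located minimum in the gas phase of 7.4 kcal/mol at B3LYP-D3(BJ)/def2-SVP, 6.6 kcal/mol at B3LYP/6-31G(d), 9.9 kcal/mol at M06-2X/6-311+G(d,p), 10.6 kcal/mol at PBE0-D3(BJ)/def2-SVP and 11.0 kcal/mol at ωB97M-V/def2-TZVP.

B: Step by step, starting from the method of the geometries?

A: Going from B3LYP-D3(BJ)/def2-SVP to B3LYP/6-31G(d)//B3LYP-D3(BJ)/def2-SVP, in electronic energy in the gas phase, moves the barrier, counted from the reactant at its lowest located minimum, by 0.8 kcal/mol: the two values count as about the same. Next, going from B3LYP-D3(BJ)/def2-SVP to M06-2X/6-311+G(d,p)//B3LYP-D3(BJ)/def2-SVP, in electronic energy in the gas phase, raises the barrier, counted from the reactant at its lowest located minimum, by 2.5 kcal/mol. Finally, going from B3LYP-D3(BJ)/def2-SVP to PBE0-D3(BJ)/def2-SVP//B3LYP-D3(BJ)/def2-SVP, in electronic energy in the gas phase, raises the barrier, counted from the reactant at its lowest located minimum, by 3.2 kcal/mol.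

B: Where does the step lead?

A: The path ends with a -34.3 kcal/mol reaction energy at B3LYP-D3(BJ)/def2-SVP in the gas phase, in electronic energy, between the minima at the two ends of the path. The step also shows a -36.4 kcal/mol reaction energy at ωB97M-V/def2-TZVP//B3LYP-D3(BJ)/def2-SVP in the gas phase, in electronic energy, between the minima at the two ends of the path. The calculation further has a -34.4 kcal/mol reaction energy at ωB97M-V/def2-TZVP//B3LYP-D3(BJ)/def2-SVP in the gas phase, in electronic energy, between the separate, relaxed molecules of the two sides.

The blind forecast of -45.0 kcal/mol for the reaction energy in electronic energy between the separate, relaxed molecules of the two sides at ωB97M-V/def2-TZVP//B3LYP-D3(BJ)/def2-SVP in the gas phase turned out 10.6 kcal/mol too low.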